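The bonds to make and break stand in `C[N@@+:1](CC#N)([CH2:5][C:3]#[CH:7])[O-:4]>>C[N:1](CC#N)[O:4][CH:7]=[C:3]=[CH2:5]`: C7-O4 forms and C5-N1 breaks. In the drawing, O4 is the negatively charged oxygen on the positively charged N1, which also carries a methyl group, a cyanomethyl group and the methylene carbon C5. C5 is bonded to C3, and C3 is joined to the terminal carbon C7 by a triple bond. In the product, O4 is bonded to both N1 and C7, and the chain C7, C3, C5 is an allene. C3-C5 gains double-bond character, and C7-C3 is a triple bond on the left and a double bond on the right. As drawn, from left to right, this step is a [2,3] shift of propargylamine N-oxides to O-allenyl hydroxylamines.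

How high does the path climb between these two structures? One saddle point can carry several numbers, each correct, so the count has to be fixed first. What follows is electronic energy at ωB97M-V/def2-TZVP on geometries from B3LYP-D3(BJ)/def2-SVP in the gas phase wherever nothing else is named, with each barrier counted from the reactant at its lowest located minimum. For this saddle point, the calculation finds a barrier in electronic energy above the reactant at its lowest located minimum at ωB97M-V/def2-TZVP//B3LYP-D3(BJ)/def2-SVP in the gas phase that comes to 22.5 kcal/mol.

From where is that height counted? One molecule goes in as drawn, so no pair of partners has to meet. The lowest minimum of the reactant is one starting point. The minimum at the reactant end of the path is another. The same saddle point has a barrier in electronic energy above the minimum at the reactant end of the path at ωB97M-V/def2-TZVP//B3LYP-D3(BJ)/def2-SVP in the gas phase that comes to 22.7 kcal/mol.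

What do other levels make of the same geometries? The barrier in electronic energy above the reactant at its lowest located minimum in the gas phase, always with the saddle point and the minima on both sides as optimised at B3LYP-D3(BJ)/def2-SVP, comes to 13.8 kcal/mol at B3LYP-D3(BJ)/def2-SVP, 22.9 kcal/mol at M06-2X/6-31G(d), 18.5 kcal/mol at PBE0-D3(BJ)/def2-TZVP, 21.5 kcal/mol at ωB97X-D/def2-TZVP and 22.5 kcal/mol at ωB97M-V/def2-TZVP.

How far does each stand from the level that supplied the geometries? Going from B3LYP-D3(BJ)/def2-SVP to M06-2X/6-31G(d)//B3LYP-D3(BJ)/def2-SVP, in electronic energy in the gas phase, raises the barrier, counted from the reactant at its lowest located minimum, by 9.1 kcal/mol. In the same way, going from B3LYP-D3(BJ)/def2-SVP to PBE0-D3(BJ)/def2-TZVP//B3LYP-D3(BJ)/def2-SVP, in electronic energy in the gas phase, raises the barrier, counted from the reactant at its lowest located minimum, by 4.7 kcal/mol. Likewise, going from B3LYP-D3(BJ)/def2-SVP to ωB97X-D/def2-TZVP//B3LYP-D3(BJ)/def2-SVP, in electronic energy in the gas phase, raises the barrier, counted from the reactant at its lowest located minimum, by 7.7 kcal/mol.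

Where does the step lead? The path ends at the allene `[CH2:5]=[C:3]=[CH:7][O:4][N:1](C)CC#N`, with C7-O4 in place.

The step has a -22.7 kcal/mol reaction energy in electronic energy between the minima at the two ends of the path at B3LYP-D3(BJ)/def2-SVP in the gas phase.

The step also has a -17.1 kcal/mol reaction energy in electronic energy between the minima at the two ends of the path at ωB97M-V/def2-TZVP//B3LYP-D3(BJ)/def2-SVP in the gas phase.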